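`[N-:3]=[N+:5]=[O:1].COC(=O)O[CH:7]=[CH2:6]>>COC(=O)O[C@H:7]1[N:3]=[N:5][O:1][CH2:6]1`

`[N-:3]=[N+:5]=[O:1].CC(C)(C)[CH:7]=[CH2:6]>>CC(C)(C)[C@H:7]1[N:3]=[N:5][O:1][CH2:6]1`

The two reactions drawn here belong to one class: read from left to right, each is a 1,3-dipolar cycloaddition of nitrous oxide to an alkene.

The single change between the two structures is the group on C7. In the methoxycarbonyloxy member, C7 carries an oxygen that leads on to a carbonyl carbon and a methoxy group; in the tert-butyl member, C7 carries a carbon bearing three methyl groups. The rest of the alkene is shared: C7 has one hydrogen, and its double bond runs to C6, a plain methylene end. The partner in both reactions is nitrous oxide, a chain of three atoms with N5 in the middle, a plus charge on N5, a minus charge on N3, and O1 at the other end. Two bonds form in each reaction, O1-C6 and N3-C7, and the two ends of the chain add across the alkene. As drawn, nothing breaks outright: O1-N5 drops to a single bond, and so does C6-C7. The changed group stands directly on C7, an atom of the new N3-C7 bond. Each product is an uncharged five-membered ring of C7, N3, N5, O1 and C6, with a double bond between N3 and N5. The group stays on C7, which is bonded to N3 and C6 in the ring.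

One set of geometries, from B3LYP-D3(BJ)/def2-SVP, serves both levels; gaps of 1.0 kcal/mol or less are left uncalled; either member's barrier starts from the separated molecules; the kind of energy and the medium stay the same throughout: electronic energy, in the gas phase.

At B3LYP/def2-SVP the barrier is 33.4 kcal/mol for the methoxycarbonyloxy member and 29.2 kcal/mol for the tert-butyl member; between the two lies a gap of 4.2 kcal/mol, the tert-butyl member being the lower.

The methoxycarbonyloxy member comes to a barrier of 28.1 kcal/mol at B3LYP-D3(BJ)/def2-SVP, the tert-butyl member to one of 23.6 kcal/mol; the gap is 4.5 kcal/mol, and the lower barrier is the tert-butyl member's.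

The change from B3LYP/def2-SVP to B3LYP-D3(BJ)/def2-SVP moves the methoxycarbonyloxy member's barrier by -5.3 kcal/mol and the tert-butyl member's by -5.6 kcal/mol: the gap (the tert-butyl member's barrier less the methoxycarbonyloxy member's) goes from -4.2 kcal/mol to -4.5 kcal/mol and so moves by 0.3 kcal/mol.

With 214 pairs of 201 reactions of this class counted, the same change of level moves a barrier by 5.6 kcal/mol in the median and a pair's gap by 0.4 kcal/mol, sizes without sign; eight of ten gaps move by 0.8 kcal/mol or less; the order that is called at B3LYP/def2-SVP, in 111 pairs, stands at B3LYP-D3(BJ)/def2-SVP in 100, is turned round in none and is too close to call in 11; this pair is among those counted.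

With a further pair of the class in view, what the gap is at B3LYP/def2-SVP serves as the estimate at B3LYP-D3(BJ)/def2-SVP, and eight of ten stay within 0.8 kcal/mol of that; a barrier by itself moves by 5.6 kcal/mol in the median, at least twice as far as a gap (0.4 kcal/mol); the 0.8 kcal/mol comes from the spread of the gaps' moves and says nothing of the error of either level.

The gap of this pair moves by 0.3 kcal/mol, which lies within the 0.8 kcal/mol that covers eight cases of ten; the order of the two holds, with the tert-butyl member the lower at B3LYP/def2-SVP as at B3LYP-D3(BJ)/def2-SVP.

How often such an estimate holds was counted on some computed cases of the class; for further cases it may hold less often.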